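I start with what is drawn. The methyl member is `C#C[C@H:3](C)[C:6]#[N:9]`, the hydroxy member `C#C[C@H:3](O)[C:6]#[N:9]`. In both, C3 carries an ethynyl group, a hydrogen, the cyano group and one further group. That further group is the only thing that varies: methyl in one, hydroxy in the other. It sits directly on C3, an atom that takes part in both changing bonds. C3-C6 breaks. C3-N9 forms. The three reacting atoms make a ring of three at the saddle point, and the cyano group ends up bound through nitrogen, as in `[C-]#[N+][C@@H](C)C#C`.

What would one guess from that alone? The forecaster pictured a transition state with charge separation, where the migrating group should take up negative charge and C3 should become cation-like. The forecaster reasoned that a lone pair on the oxygen could feed into C3, while the methyl group was expected to give weaker support. The forecaster judged that the inductive pull of oxygen would count for less than this donation. The hydroxy member should therefore cross more easily, by several units of energy.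

Now I need energies, and I fix the convention: unless something else is named, an energy here is an electronic energy at ωB97M-V/def2-TZVP on geometries from B3LYP-D3(BJ)/def2-SVP in the gas phase, and a barrier is counted from the minimum at the reactant end of the path. At this level of theory, the barrier of the hydroxy member lies 5.6 kcal/mol below that of the methyl member. On the direction, the forecast that the hydroxy member would have the lower barrier holds: the barrier for the hydroxy member, 52.0 kcal/mol, is lower than that for the methyl member, 57.6 kcal/mol. On the size, the forecast of 4.0 kcal/mol for the gap by which the hydroxy member would lie below the other came out 1.6 kcal/mol too small, which counts as a hit.

Next I look at each saddle point. A word on the measures: the bond orders are of Wiberg's kind, in the IAO basis and the charges are IAO charges, at B3LYP-D3(BJ)/def2-SVP. The varied group stands on C3. I ask about the breaking bond at this level: the share of its change in bond order that C3-C6 has made at the transition state of the methyl member, 57%, and that at the transition state of the hydroxy member, 62%, are about the same. Then the forming bond, where the calculation gives that the share of its change in bond order that C3-N9 has made at the transition state of the methyl member, 43%, is larger than that at the transition state of the hydroxy member, 32%. As to position on the path, the transition state is central in both members.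

Now the charges, atom by atom. For the carbon that bears the varied group, this level gives that the charge on C3 at the transition state of the hydroxy member, 0.21 e, is more positive than that at the transition state of the methyl member, 0.02 e. For the departing carbon, the charge on C6 at the transition state of the hydroxy member, -0.14 e, is more negative than that at the transition state of the methyl member, -0.07 e. For the nitrogen, the charge on N9 at the transition state of the hydroxy member, -0.25 e, is more negative than that at the transition state of the methyl member, -0.22 e.

I also check where the step ends: at this level the reaction energy in electronic energy between the minima at the two ends of the path at ωB97M-V/def2-TZVP//B3LYP-D3(BJ)/def2-SVP in the gas phase for the methyl member, 19.8 kcal/mol, is higher than that for the hydroxy member, 16.3 kcal/mol.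

What comes with the lower barrier in this pair? In this pair the lower barrier at ωB97M-V/def2-TZVP goes with the more positive charge on C3 at the transition state. In this pair the lower barrier goes with the more negative charge on C6 at the transition state. In this pair the lower barrier goes with the lower reaction energy between the minima at the two ends of the path.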